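At the reactant end of the path, before any bond has started to change, the two partners are still an azimine, `C/[N:4]=[N+:3](\C)[N-:9]C(=O)C(F)(F)F`, and an alkyne, `C[C:2]#[C:7]c1ncco1`. The whole step as drawn is `C/[N:4]=[N+:3](\C)[N-:9]C(=O)C(F)(F)F.C[C:2]#[C:7]c1ncco1>>C[N:4]1[N:3](C)[N:9](C(=O)C(F)(F)F)[C:7](c2ncco2)=[C:2]1C`. As drawn, from left to right, this step is a 1,3-dipolar cycloaddition of an azimine to an alkyne.

The azimine is an open chain of three nitrogen atoms: N4, N3 and N9. In the drawn structure, N4 and N3 share a double bond, and N3 carries the formal positive charge. A single bond joins N3 to N9, which carries the formal negative charge. Each of the three nitrogen atoms bears one substituent. N4 has a methyl group, and the middle atom N3 has a second methyl group. N9 has a trifluoroacetyl group: its carbonyl carbon is bonded directly to N9, and a trifluoromethyl group stands on that carbonyl carbon. The alkyne holds its triple bond between C2 and C7, and its two ends differ. C2 bears a methyl group. C7 bears an oxazole ring, attached through the ring carbon that lies between the ring oxygen and the ring nitrogen.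

The two ends of the nitrogen chain are the atoms that meet the alkyne, N4 at C2 and N9 at C7. N4-C2 is one new bond, and N9-C7 is the other; these are the two bonds that form. As drawn, the step breaks no bond outright. N4-N3 drops to a single bond. C2-C7 drops from a triple bond to a double bond. The formal charges of the azimine are gone from the product, `C[C:2]1=[C:7](c2ncco2)[N:9](C(=O)C(F)(F)F)[N:3](C)[N:4]1C`. This product contains a five-membered ring. Going round it, the atoms are N4, N3, N9, C7 and C2, and the double bond lies between C7 and C2. Every reacting atom keeps the group it brought with it. The trifluoroacetyl group on N9 and the oxazole ring on C7 now stand on neighbouring ring atoms, and the methyl groups on N4 and C2 do as well.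

A bond's progress is the share made of its change in Wiberg bond order from end to end of the path; the energies, electronic, in the gas phase, at B3LYP-D3(BJ)/def2-SVP, count from the complex of the two partners. The step has a barrier of 24.4 kcal/mol and a reaction energy of -43.0 kcal/mol. The saddle point in numbers: N4-C2 2.03 Å (bond order 0.40) and N9-C7 2.30 Å (bond order 0.24). The 158 steps of its class, computed alike, have a median of 30% for how far the two forming bonds have come at the saddle point, and eight of ten lie between 28% and 32%; here it is 30% on the mean: this step lies inside that span. Up to a reaction energy of -51.5 kcal/mol, their median, these steps make up the more downhill half, with saddle points at a median of 29%; the other half at 30%: in this class the two halves do not part clearly; this step is of the less downhill half. Three classes computed alike, in the order of their median reaction energies, each with that median and with the median of how far the bonds have come at its saddle points: this step's class, 158 steps: -51.5 kcal/mol, 30%; a 1,3-dipolar cycloaddition of an azide to an alkene, 434 steps: -21.0 kcal/mol, 35%; a Cope rearrangement, 509 steps: -2.0 kcal/mol, 49%.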